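Student: When formic acid adds across this ketenimine, which bonds change, where does the transition state lie, and how high is the barrier?

Start with the structures as drawn. One partner is `N=[C:1]=[C:4](O)[CH:5]=[CH2:3]`. Its C1 carries the nitrogen by a double bond and is joined by another double bond to C4. C4 bears a hydroxyl group and is joined by a single bond to C5, and C5 carries the terminal methylene carbon C3 by a double bond. The other partner is formic acid, `O=[CH:9]O`, whose C9 carries a carbonyl oxygen, a hydroxyl group and the hydrogen H9. The product is `[H]/N=[C:1]([C:9](=O)O)/[C:4](O)=[CH:5]\[CH3:3]`. Reading one side against the other, C9-H9 breaks, while C3-H9 forms and C9-C1 forms. Along the carbon chain, C4-C1 drops to a single bond, C4-C5 rises to a double bond, and C3-C5 drops to a single bond. The reacting atoms H9, C3, C5, C4, C1 and C9 close a ring of six atoms at the transition state.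

What would one expect from the structures alone? The forecaster reasoned that C3 would take up H9 in a proton-like way, helped by the hydroxyl group on C4, but was probably mistaken about that help, since this group donates toward C1 rather than C3. It reasoned that C1 would want a carbon nucleophile, and that leaving C9 carbanion-like should be costly. The forecaster concluded that the hydrogen transfer could begin ahead of the carbon-carbon bond, so that C9-H9 should change before C9-C1. The forecaster pictured a path in two stages through a single transition state, with hydrogen transfer expected to come before the collapse of C9 onto C1. The forecaster thought the transition state would be central, since the hydrogen should be about midway there. The forecaster argued that the strength of the formyl bond to hydrogen and the long bridge from C1 to C3 should make the barrier high.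

Now follow the computed path. Two conventions come beforehand: what follows is electronic energy at B3LYP-D3(BJ)/def2-SVP in the gas phase wherever nothing else is named, with each barrier counted from the complex of the two partners, and bond orders are Wiberg bond orders in the IAO basis.

Look at the three bonds that form or break, near the reactant end: at 2% of the stretch of the path in which the bonds change the electronic energy at B3LYP-D3(BJ)/def2-SVP in the gas phase is 15.0 kcal/mol above the complex of the two partners, with C3-H9 at 1.94 Å (bond order 0.05), C9-C1 at 2.42 Å (0.07), C9-H9 at 1.10 Å (0.85).

The next thing to ask about is the top of the path. The calculation finds a barrier of 32.1 kcal/mol in electronic energy above the complex of the two partners at B3LYP-D3(BJ)/def2-SVP in the gas phase. On the same geometry the second level yields a barrier of 37.5 kcal/mol in electronic energy above the complex of the two partners at ωB97M-V/def2-TZVP//B3LYP-D3(BJ)/def2-SVP in the gas phase. On the height, the blind forecast of 38.0 kcal/mol for the barrier in electronic energy above the complex of the two partners at B3LYP-D3(BJ)/def2-SVP in the gas phase was 5.9 kcal/mol too high.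

Where does this top lie? The transition state comes at 50% of the stretch of the path in which the bonds change. The blind forecast that the transition state would be central does not hold: judged by how far the bond changes have come, the transition state is early.

Do the bonds change one after the other? C9-H9 reaches half of its change at 54% of the stretch of the path in which the bonds change, and C9-C1 reaches half of its change at 55% of that stretch. As to the sequence, the blind forecast that C9-H9 would change before C9-C1 along the path stays open: the calculation does not settle it. Concerning the course of the path as a whole, the forecast that the path would run in two stages does not hold: along the path the bonds change in one stage.

Finally, look at the same three bonds at the product end, where the former H9 sits on C3 and C9 on C1: at 99% of the stretch of the path in which the bonds change the electronic energy at B3LYP-D3(BJ)/def2-SVP in the gas phase is 14.1 kcal/mol below the complex of the two partners, with C3-H9 at 1.10 Å (bond order 0.92), C9-C1 at 1.67 Å (0.84), C9-H9 at 2.06 Å (0.03).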